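Start at the reactant end of the path, where every bond is still as drawn and the bicycle is intact. The molecule at this end is `C[C:5]1=[CH:8][C@@H:3]2[C:2](=O)[O:10][C@H:1]1[C:4](C(F)(F)F)=[C:7]2C`, a bridged lactone. The reaction as drawn is `C[C:5]1=[CH:8][C@@H:3]2[C:2](=O)[O:10][C@H:1]1[C:4](C(F)(F)F)=[C:7]2C>>C[c:5]1[cH:8][cH:3][c:7](C)[c:4](C(F)(F)F)[cH:1]1.O=[C:2]=[O:10]`. As drawn, from left to right, this step is a retro-Diels-Alder loss of carbon dioxide from the bicyclic adduct of a 2-pyrone and an alkyne.

Go through the reactant atom by atom. C1 and C3 are the two bridgeheads, and each carries one hydrogen. Three bridges run between them. The lactone bridge goes from C3 to the carbonyl carbon C2, on to the ring oxygen O10, and from there to C1. One carbon bridge goes from C3 through C8 and C5 to C1, with a double bond between C8 and C5. The other goes from C3 through C7 and C4 to C1, with a double bond between C7 and C4. Any two bridges close a six-membered ring with the bridgeheads, so the drawing holds three such rings.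

Now the groups. C5 carries a methyl group and C8 a hydrogen. C7 carries a methyl group and C4 the trifluoromethyl group. C1 therefore has C5 with its methyl group on one side and C4 with its trifluoromethyl group on the other. C3 has C7 with its methyl group on one side and C8 with its hydrogen on the other. C2 carries the carbonyl oxygen and nothing else beyond its ring bonds.

Two bonds break in this step: C3-C2 and C1-O10. Those two cuts take the lactone bridge out as one unit. C2 leaves with O10 and the carbonyl oxygen as `O=[C:2]=[O:10]`, and O10-C2 rises to a double bond. No bond forms between atoms that were apart in the reactant. The carbon ring through C3, C8, C5, C1, C4 and C7 stays behind as the benzene ring of `C[c:5]1[cH:8][cH:3][c:7](C)[c:4](C(F)(F)F)[cH:1]1`. C3-C8, C3-C7, C5-C1 and C1-C4 gain double-bond character, and the drawn double bonds C8-C5 and C7-C4 become ring bonds of the benzene. Each group stays on its carbon, which puts the methyl groups on C5 and C7 para to each other and the trifluoromethyl group on C4 next to the methyl group on C7.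

Energies are electronic, at B3LYP-D3(BJ)/def2-SVP in the gas phase, counted from the minimum at the reactant end of the path; how far a bond has come means the share made of its change in Wiberg bond order between the path's two ends. 16.3 kcal/mol is the barrier, -49.6 kcal/mol the reaction energy. The saddle point has C3-C2 at 1.75 Å (bond order 0.65) and C1-O10 at 1.93 Å (bond order 0.44). The 372 steps of its class, computed alike, have a median of 39% for how far the two breaking bonds have come at the saddle point, and eight of ten lie between 36% and 41%; here it is 40% on the mean: this step lies at the upper edge of that span, within a point of its end. Halved at the median of their reaction energies, -53.4 kcal/mol, these steps show a median of 39% at the saddle points of the more downhill half and of 39% in the other half: within a point of each other: in this class the two halves do not part; this step is of the less downhill half. Beside two other classes computed alike, from the most downhill on, each with its median reaction energy and the median of how far the bonds have come at its saddle points: this step's own class, 372 steps: -53.4 kcal/mol, 39%; 2,211 steps of the kind a Claisen-type [3,3]-sigmatropic rearrangement of an allyl vinyl or allyl aryl ether, sulfide or amine: -16.3 kcal/mol, 44%; 49 steps of the kind a 1,5-shift of a silyl group between the two oxygens of a silyl enol ether of a 1,3-dicarbonyl compound: +0.7 kcal/mol, 50%. Over the steps of this step's class the bond in C3-C2's place is the further along at the saddle point in 0 of every 100, the one in C1-O10's place in 83; in 17 the two are level or no call can be made; in this step C1-O10 is the further along. In this step's class the bonds have come within 3 points of the class's median in eight of ten or more of the steps: so much to allow for on a next step of the class.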